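How high is the barrier on each of the two ways in which `c1ccc([C:4]#[N+:9][S-:6])cc1` can add to `CC(C)C[C:7]#[CH:5]`, and what sets the two transition states apart?

In the nitrile sulfide a phenyl ring sits on C4, C4 is bonded to N9, and N9 is bonded to S6, a terminal sulfur that carries no further group. N9 carries a formal plus charge and S6 a formal minus charge. In the alkyne an isobutyl group sits on C7, and C7 is joined by a triple bond to C5, which carries a single hydrogen. Each end of the nitrile sulfide can meet either end of the alkyne, which gives two pairings. Both give an isothiazole, a five-membered ring of three carbons, one nitrogen and one sulfur.

The path called substituted carbon at carbon is drawn `c1ccc([C:4]#[N+:9][S-:6])cc1.CC(C)C[C:7]#[CH:5]>>CC(C)C[c:7]1[c:4](-c2ccccc2)[n:9][s:6][cH:5]1`. Here C4-C7 forms and S6-C5 forms. The isobutyl-bearing carbon ends up bonded to the phenyl-bearing carbon, and the hydrogen-bearing carbon ends up bonded to sulfur. The path called substituted carbon at sulfur is drawn `c1ccc([C:4]#[N+:9][S-:6])cc1.CC(C)C[C:7]#[CH:5]>>CC(C)C[c:7]1[s:6][n:9][c:4](-c2ccccc2)[cH:5]1`. Here C4-C5 forms and S6-C7 forms. The hydrogen-bearing carbon now sits beside the phenyl-bearing carbon, and the isobutyl-bearing carbon sits beside sulfur. In both products C4 keeps its phenyl ring, N9 stays bonded to C4 and to S6, and C5 and C7 stay bonded to each other.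

From these structures the forecaster reasoned that S6 was the nucleophilic end of the dipole and that C4 was the electrophilic end. It thought that the isobutyl group would leave C7 slightly the more electrophilic of the two alkyne carbons. That pairing should join S6 to C7 and C4 to C5. The forecaster argued that the isobutyl group and the phenyl ring would stand in each other's way on neighbouring ring carbons. It reasoned that the long bond to sulfur would keep the two groups apart on the other path. The forecaster expected that the substituted carbon at sulfur path would have the lower barrier.

The setting, unless another is named: electronic energy, ωB97M-V/def2-TZVP//B3LYP-D3(BJ)/def2-SVP, the gas phase, with a barrier measured from the separated molecules. The blind forecast that the substituted carbon at sulfur path would have the lower barrier does not hold: the barrier in electronic energy above the separated molecules at ωB97M-V/def2-TZVP//B3LYP-D3(BJ)/def2-SVP in the gas phase on the substituted carbon at sulfur path, 11.5 kcal/mol, and that on the substituted carbon at carbon path, 12.1 kcal/mol, are about the same.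

Each path is next followed to its transition state. Bond orders are Wiberg bond orders in the IAO basis and charges are IAO charges, at B3LYP-D3(BJ)/def2-SVP. As to the position of the saddle points on the reaction path, the transition state is early in both paths. On the path that joins C7 to C4, C4-C7 has covered 19% of the way to its product bond order at the transition state of the substituted carbon at carbon path, and S6-C5 has covered 22% of the way to its product bond order. S6-C5 and C4-C7 are about equally far along at the transition state of the substituted carbon at carbon path. On the path that joins C7 to S6, C4-C5 has covered 20% of the way to its product bond order at the transition state of the substituted carbon at sulfur path, and S6-C7 has covered 17% of the way to its product bond order.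

With both transition states in view, the two barriers can be set side by side. The barrier in electronic energy above the separated molecules at ωB97M-V/def2-TZVP//B3LYP-D3(BJ)/def2-SVP in the gas phase of the substituted carbon at carbon path and that of the substituted carbon at sulfur path lie 0.6 kcal/mol apart, which counts as about the same. The substituted carbon at sulfur path and the substituted carbon at carbon path lie too close to name a winner.

What do the charges at the two saddle points look like? The phenyl-bearing carbon is the place to start, and there the charge on C4 at the transition state of the substituted carbon at sulfur path, 0.12 e, and that at the transition state of the substituted carbon at carbon path, 0.10 e, are about the same. At the terminal sulfur, the charge on S6 at the transition state of the substituted carbon at sulfur path, 0.01 e, is more negative than that at the transition state of the substituted carbon at carbon path, 0.05 e. The alkyne carbons hold -0.28 e on C5 at the transition state of the substituted carbon at sulfur path and 0.00 e on C7. In the rival structure they hold -0.22 e on C5 at the transition state of the substituted carbon at carbon path and -0.07 e on C7.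

Beyond the saddle points lie the two products, both reached from the same starting molecules. The reaction energy in electronic energy between the separate, relaxed molecules of the two sides at ωB97M-V/def2-TZVP//B3LYP-D3(BJ)/def2-SVP in the gas phase on the substituted carbon at sulfur path, -86.0 kcal/mol, is lower than that on the substituted carbon at carbon path, -84.2 kcal/mol. A final comparison takes up the two barriers once more. The barrier in electronic energy above the separated molecules at B3LYP-D3(BJ)/def2-SVP in the gas phase on the substituted carbon at sulfur path, 7.4 kcal/mol, and that on the substituted carbon at carbon path, 8.4 kcal/mol, are about the same.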